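`C[Si](C)(C)[N:1]=[N+:5]=[N-:9].C[C:3]#[C:2]Br`

A trimethylsilyl group on N1, a methyl group on C3 and a bromine atom on C2 are the substituents at the reacting atoms of `C[Si](C)(C)[N:1]=[N+:5]=[N-:9].C[C:3]#[C:2]Br>>C[Si](C)(C)[n:1]1[n:5][n:9][c:2](Br)[c:3]1C`. In the azide, `C[Si](C)(C)[N:1]=[N+:5]=[N-:9]`, N1 is the end of the nitrogen chain that carries silicon, and the silicon bears three methyl groups. N5, the middle nitrogen, has a formal positive charge and no substituent. N9, the outer nitrogen, has a formal negative charge and likewise no substituent. In the second molecule, `C[C:3]#[C:2]Br`, C3 and C2 are joined by a triple bond, with the methyl group on C3 and bromine on C2, and neither of these two carbons bears hydrogen. As drawn, from left to right, this step is a 1,3-dipolar cycloaddition of an azide to an alkyne. Two bonds form. N1-C3 joins the nitrogen that bears silicon to the carbon that bears the methyl group, and N9-C2 joins the outer nitrogen to the carbon that bears bromine. Both belong to the same step. No bond of the two starting molecules breaks: N1-N5, N5-N9 and C3-C2 all remain in the product, where they are ring bonds. The reacting atoms N1, N5, N9, C2 and C3 form a ring of five atoms at the saddle point. The product, `C[c:3]1[c:2](Br)[n:9][n:5][n:1]1[Si](C)(C)C`, is a triazole, with a five-membered ring of three nitrogens and two carbons, and three of the ring's five atoms carry a substituent. Each group stays on the atom that bore it: the trimethylsilyl group on N1, the methyl group on C3 and bromine on C2. In the ring, N1 is bonded to N5 and C3, and C2 is bonded to C3 and N9. The groups on N1 and C3 therefore stand on neighbouring ring atoms, as do the groups on C3 and C2. N5 and N9 lie side by side in the ring and bear no group. The formal charges of the azide chain are absent from the product as drawn. The silicon-nitrogen bond, the carbon-bromine bond and the bond from C3 to its methyl carbon stay in place throughout. A bond's progress is the share made of its change in Wiberg bond order from end to end of the path; the energies, electronic, in the gas phase, at B3LYP-D3(BJ)/def2-SVP, count from the complex of the two partners. 25.9 kcal/mol up to the saddle point, -62.2 kcal/mol from end to end of the path. At the saddle point N1-C3 measures 2.21 Å (bond order 0.28) and N9-C2 measures 2.16 Å (bond order 0.30). There the two forming bonds have come 23% of their way on the mean; in its class, 145 steps computed alike, the median is 22% and eight of ten lie between 21% and 24%: this step lies at the upper edge of that span, within a point of its end. Up to a reaction energy of -66.6 kcal/mol, their median, these steps make up the more downhill half, with saddle points at a median of 21%; the other half at 22%: within a point of each other: in this class the two halves do not part; this step is of the less downhill half. Three classes, computed alike and ordered by their median reaction energies, each with that median and, behind it, the median of how far the bonds have come at its saddle points: this step's own class, 145 steps: -66.6 kcal/mol, 22%; 43 steps of the kind a retro-Diels-Alder loss of an alkene from a bicyclooctadiene to an arene: -10.3 kcal/mol, 50%; 46 steps of the kind a 1,3-shift of a silyl group from nitrogen to oxygen: +9.2 kcal/mol, 51%. A next step of this step's class has 2 points to allow for around the class's median: eight of ten or more of its steps keep within that.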